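The forecaster could see no number from the calculation. All it had were the structures, the bonds that change, the level and the medium: `C[C@@H:5]([O:2][CH:6]=[CH2:4])[C:1]#[C:8]c1ccc(F)cc1>>C[CH:5]=[C:1]=[C:8](c1ccc(F)cc1)[CH2:4][CH:6]=[O:2]`.

The step drawn here, read from left to right, is a propargyl Claisen-type [3,3]-sigmatropic rearrangement to an allene. In the computed transition state, the group on the carbon losing its bond to oxygen is pseudo-axial: seen along the breaking bond, it lies nearer than that carbon's hydrogen to the carbon beyond the oxygen; the pseudo-equatorial arrangement was not computed, so this barrier is that of the pseudo-axial arrangement alone and is not shown to be the reaction's lowest.

Read the drawing from the left. O2 carries the vinyl group, with C6 bonded to O2 and C4 as the terminal methylene. O2 also holds C5, which bears the methyl group and the alkyne. C1 is the alkyne carbon joined to C5, and C8 is the alkyne carbon that carries the fluorophenyl ring. The new bond C4-C8 forms between the vinyl end and the far alkyne carbon, and O2-C5 breaks. C6-O2 rises to a double bond and C4-C6 drops to a single bond, and that gives the aldehyde group on the right. C5-C1 rises to a double bond and C1-C8 drops from a triple to a double bond. C1 sits between C5 and C8 on both sides of the arrow: on the left it is an alkyne carbon, on the right the central carbon of the allene. C4 ends as a methylene between C8 and C6. The fluorophenyl ring stays on C8 and the methyl group stays on C5. The reacting atoms C4, C6, O2, C5, C1 and C8 form a ring of six at the transition state.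

The forecaster reasoned from the groups on the chain. It reasoned that the methyl group would make C5 a secondary carbon, so that the carbon-oxygen bond would loosen more readily and positive character at C5 would be stabilised. It reasoned that the fluorophenyl group on C8 would conjugate with the forming allene and would help again. The forecaster thought the bending of the linear alkyne toward the vinyl end would stand against these two effects. It concluded that the barrier should lie somewhat below that of a plain aliphatic vinyl ether of this type. The forecaster guessed a length for C4-C8 and a stretched length for O2-C5 at the transition state. It judged that making and breaking would run in step, and that the transition state would be central.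

Now to the calculation, and to energies. Energies are given in electronic energy at ωB97M-V/def2-TZVP//B3LYP-D3(BJ)/def2-SVP in the gas phase, unless something else is named, and a barrier is counted from the reactant at its lowest located minimum. Between the two sides, the calculation gives a -18.2 kcal/mol reaction energy in electronic energy between the separate, relaxed molecules of the two sides at ωB97M-V/def2-TZVP//B3LYP-D3(BJ)/def2-SVP in the gas phase. Solvent is the next question for anyone planning this step. Going from the gas phase to the SMD (solvation model based on density) continuum model of toluene at B3LYP-D3(BJ)/def2-SVP, in electronic energy, moves the barrier, counted from the reactant at its lowest located minimum, by 0.3 kcal/mol, which counts as about the same. Going from the gas phase to the SMD (solvation model based on density) continuum model of acetonitrile at B3LYP-D3(BJ)/def2-SVP, in electronic energy, moves the barrier, counted from the reactant at its lowest located minimum, by 0.2 kcal/mol, which counts as about the same.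

Now the climb itself. The barrier in electronic energy above the reactant at its lowest located minimum in the gas phase, always with the saddle point and the minima on both sides as optimised at B3LYP-D3(BJ)/def2-SVP, comes to 28.6 kcal/mol at B3LYP-D3(BJ)/def2-SVP, 35.2 kcal/mol at M06-2X/6-311+G(d,p), 30.2 kcal/mol at PBE0-D3(BJ)/def2-TZVP, 34.8 kcal/mol at ωB97X-D/def2-TZVP and 34.5 kcal/mol at ωB97M-V/def2-TZVP. The blind forecast of 27.0 kcal/mol for the barrier in electronic energy above the reactant at its lowest located minimum at ωB97M-V/def2-TZVP//B3LYP-D3(BJ)/def2-SVP in the gas phase lies 7.5 kcal/mol under the calculated value.

Next, the geometry of the saddle point. The new bond ends as C4-C8 at 1.52 Å at the product end of the path, and the optimised saddle point has C4-C8 at 2.31 Å at the transition state. The forecast of 2.30 Å for C4-C8 is 0.01 Å shorter than the calculated value and counts as a hit. The breaking bond starts as O2-C5 at 1.43 Å at the reactant end of the path, and the saddle point has O2-C5 at 1.93 Å at the transition state. The forecast of 1.95 Å for O2-C5 is 0.02 Å longer than the calculated value and counts as a hit.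

How far have the bonds come at that point? By bond order is meant the Wiberg bond order in the IAO basis, by charge the IAO charge, at B3LYP-D3(BJ)/def2-SVP. The two drawn changes stand at C4-C8 with a bond order of 0.28 at the transition state and O2-C5 with a bond order of 0.40. The vinyl part of the ring shows C6-O2 with a bond order of 1.40 and C4-C6 with a bond order of 1.52. The alkyne part shows C5-C1 with a bond order of 1.39 and C1-C8 with a bond order of 2.36. C4-C8 stands at 28% of its change in bond order, and O2-C5 stands at 56% of its change in bond order. The two forming and breaking bonds have made 42% of their change in bond order on average, with a synchronicity of 0.67 at the transition state. O2-C5 is further along than C4-C8 at the transition state. Along the path the bonds change in one stage, and along the path O2-C5 changes before C4-C8. Breaking thus runs ahead of making, against the forecaster's guess that they would run in step. The blind forecast that the transition state would be central holds: the saddle point is central.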